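`N#C[C:1]#[N+:7][O-:6].CN(c1ccccc1)[C:3]#[N:2]`

What does exchanging the one group on C1 do to the ring closure between a nitrile oxide and the cyanamide `CN(C#N)c1ccccc1`?

The single change is the group on C1: the cyano group of `N#CC#[N+][O-]` gives way to the chlorine atom of `[O-][N+]#CCl`, and the cyanamide stays as it is. The two reactions as drawn are `N#C[C:1]#[N+:7][O-:6].CN(c1ccccc1)[C:3]#[N:2]>>CN(c1ccccc1)[c:3]1[o:6][n:7][c:1](C#N)[n:2]1` for the cyano member and `Cl[C:1]#[N+:7][O-:6].CN(c1ccccc1)[C:3]#[N:2]>>CN(c1ccccc1)[c:3]1[o:6][n:7][c:1](Cl)[n:2]1` for the chloro member. In both, C1 of the nitrile oxide joins N2 of the cyanamide, O6 joins C3, and a five-membered ring of O6, N7, C1, N2 and C3 closes. Two bonds form, C1-N2 and O6-C3. The varied group stands directly on C1, an atom that gains a bond, and O6 lies across N7 from that atom.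

Three things are open. How high is the barrier for each member? What happens at the reacting atoms in each transition state? Where does each step end?

For the energies, unless the sentence names something else, read every energy as electronic energy at ωB97M-V/def2-TZVP on geometries from B3LYP-D3(BJ)/def2-SVP in the gas phase and every barrier as measured from the separated molecules. On the barrier itself, from the cyano member to the chloro member the barrier in electronic energy above the separated molecules at ωB97M-V/def2-TZVP//B3LYP-D3(BJ)/def2-SVP in the gas phase goes down by 4.1 kcal/mol, from 13.8 kcal/mol to 9.7 kcal/mol.

Now the transition states. Charges are IAO charges and bond orders are Wiberg bond orders in the IAO basis, at B3LYP-D3(BJ)/def2-SVP. Where on the path do they stand? The transition state is early in both members. How far have the forming bonds come, and what charge sits on C3? The two members are about the same in the mean share of their change in bond order that the two forming bonds have made and the charge on C3, all at the transition state.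

What differs lies at the other reacting atoms. The varied group stands on C1. The next bond to ask about is C1-N2. At its carbon end, the charge on C1 at the transition state of the chloro member, 0.03 e, is more negative than that at the transition state of the cyano member, 0.08 e. At its nitrogen end, the charge on N2 at the transition state of the chloro member, -0.31 e, is more negative than that at the transition state of the cyano member, -0.28 e. Then comes O6-C3, the new bond at the other end of the nitrile oxide. Its oxygen is the atom to read here: the charge on O6 at the transition state of the cyano member, -0.35 e, is more positive than that at the transition state of the chloro member, -0.39 e.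

How evenly do the bonds change in each transition state? The synchronicity at the transition state of the cyano member, 0.61, is smaller than that at the transition state of the chloro member, 0.74.

Where does the step end? The ring in `CN(c1ccccc1)[c:3]1[n:2][c:1](C#N)[n:7][o:6]1` carries the cyano group on C1, and the ring in `CN(c1ccccc1)c1nc(Cl)no1` carries the chlorine atom there. For the step as a whole, the reaction energy in electronic energy between the separate, relaxed molecules of the two sides at ωB97M-V/def2-TZVP//B3LYP-D3(BJ)/def2-SVP in the gas phase for the cyano member, -66.0 kcal/mol, is higher than that for the chloro member, -75.4 kcal/mol.

A second pair of barriers closes the answer: the barrier in electronic energy above the separated molecules at B3LYP-D3(BJ)/def2-SVP in the gas phase for the chloro member, 5.7 kcal/mol, is lower than that for the cyano member, 11.0 kcal/mol.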